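I start with the drawing: `[Cl:6][C:8][Cl:5].CC(C)(C(F)(F)F)[C:2]#[CH:4]>>CC(C)(C(F)(F)F)[C:2]1=[CH:4][C@@:8]1([Cl:6])[Cl:5]`. I see the carbene carbon C8 with its two chlorines and a terminal triple bond between C2 and C4. C4 carries a hydrogen. C2 carries a quaternary carbon, and that carbon bears two methyl groups and a trifluoromethyl group. C8-C4 and C8-C2 form. The product has a ring of three carbons.

Now the other member: `[Cl:6][C:8][Cl:5].CC(C)(c1cccc([N+](=O)[O-])c1)[C:2]#[CH:4]>>CC(C)(c1cccc([N+](=O)[O-])c1)[C:2]1=[CH:4][C@@:8]1([Cl:6])[Cl:5]`. The trifluoromethyl group has become a 3-nitrophenyl group. That is the one change. It sits on the quaternary carbon. That carbon is bonded to C2. No reacting atom carries the changed group.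

What should the swap do? The forecaster pictured an electrophilic carbene reaching for the pi cloud of the triple bond. The forecaster argued that anything draining electron density from C2 and C4 would raise the barrier. The quaternary carbon should insulate the triple bond from both groups. The forecaster expected the trifluoromethyl group to pull fairly directly through that carbon. The nitro group would pull from further off, on a polarizable ring that should partly offset its pull. The forecaster concluded that the 3-nitrophenyl member would have the lower barrier, and it guessed a figure for the gap.

Barriers are counted from the separated molecules; unless something else is named they are given in electronic energy, in the gas phase, at ωB97M-V/def2-TZVP//B3LYP-D3(BJ)/def2-SVP. The blind forecast that the 3-nitrophenyl member would have the lower barrier holds: the barrier in electronic energy above the separated molecules at ωB97M-V/def2-TZVP//B3LYP-D3(BJ)/def2-SVP in the gas phase for the 3-nitrophenyl member, 1.8 kcal/mol, is lower than that for the trifluoromethyl member, 3.1 kcal/mol. As for the size of the gap, the blind forecast of 0.7 kcal/mol for the gap by which the 3-nitrophenyl member would lie below the other, both barriers taken in electronic energy above the separated molecules at ωB97M-V/def2-TZVP//B3LYP-D3(BJ)/def2-SVP in the gas phase, came out 0.6 kcal/mol too small, which counts as a hit. In the calculation, the barrier in electronic energy above the separated molecules at ωB97M-V/def2-TZVP//B3LYP-D3(BJ)/def2-SVP in the gas phase of the 3-nitrophenyl member lies 1.3 kcal/mol below that of the trifluoromethyl member.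

I go to the transition states now. The bond orders are of Wiberg's kind, in the IAO basis and the charges are IAO charges, at B3LYP-D3(BJ)/def2-SVP. The transition state is early in both members. The changed group stands one carbon away from C2. I take C8-C2 and C8-C4 in the trifluoromethyl member. C8-C2 at the transition state of the trifluoromethyl member, 2.18 Å, is shorter than C8-C4, 2.60 Å. Now the same two bonds in the 3-nitrophenyl member. C8-C4 at the transition state of the 3-nitrophenyl member, 2.61 Å, is longer than C8-C2, 2.15 Å. I set the pair side by side. The two members are about the same in the C8-C4 distance, the C8-C2 distance, the charge on C8 and the charge on C2, all at the transition state.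

One atom remains, the end of the triple bond that carries the hydrogen. The two members show a charge of -0.17 e on C4 at the transition state of the trifluoromethyl member and a charge of -0.19 e on C4 at the transition state of the 3-nitrophenyl member.

Where does the step end? The reaction energy in electronic energy between the separate, relaxed molecules of the two sides at ωB97M-V/def2-TZVP//B3LYP-D3(BJ)/def2-SVP in the gas phase for the trifluoromethyl member, -68.4 kcal/mol, and that for the 3-nitrophenyl member, -68.0 kcal/mol, are about the same.

One comparison remains, at the level of the geometries. The barrier in electronic energy above the separated molecules at B3LYP-D3(BJ)/def2-SVP in the gas phase for the trifluoromethyl member, -1.9 kcal/mol, is higher than that for the 3-nitrophenyl member, -3.6 kcal/mol.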